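What sits on the reacting atoms, before anything is computed? In `[CH2:4]=[CH:1][CH2:6][N:8](C)[C:7](=[CH2:3])C(OC)OC` and in `[CH2:4]=[CH:1][CH2:6][N:8](C)[C:7](=[CH2:3])[Si](C)(C)C` the reacting chain runs C3, C7, N8, C6, C1, C4. Nitrogen N8 carries a methyl group, and C3, C6, C1 and C4 carry only hydrogens. The one group that differs stands on C7: dimethoxymethyl in the first molecule, trimethylsilyl in the second.

Which bonds must change? C3-C4 forms and N8-C6 breaks, through a chair ring of six atoms. C7-N8 and C6-C1 rise to double bonds, and C3-C7 and C1-C4 drop to single bonds. C7 keeps its three neighbours throughout. It stands next to C3, which gains a bond, and next to N8, which loses one.

What might a group in that position do? The forecaster reasoned that the dimethoxymethyl group would pull density from C7 and N8. It reasoned that this pull would work against iminium-like character on N8 in the transition state. The forecaster thought that the trimethylsilyl group would push density toward C7. It reasoned that the size of that group would twist the nitrogen out of conjugation with the enamine double bond. That twist should raise the reactant and shorten the climb to the chair transition state. The forecaster concluded that the trimethylsilyl member would have the lower barrier, and it guessed a size for the gap.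

What follows is electronic energy at ωB97M-V/def2-TZVP on geometries from B3LYP-D3(BJ)/def2-SVP in the gas phase wherever nothing else is named, with each barrier counted from the reactant at its lowest located minimum. On the order of the two members, the blind forecast that the trimethylsilyl member would have the lower barrier does not hold: the barrier in electronic energy above the reactant at its lowest located minimum at ωB97M-V/def2-TZVP//B3LYP-D3(BJ)/def2-SVP in the gas phase for the trimethylsilyl member, 41.2 kcal/mol, is higher than that for the dimethoxymethyl member, 39.5 kcal/mol. For the size of the difference, the blind forecast of 2.0 kcal/mol for the gap by which the trimethylsilyl member would lie below the other, both barriers taken in electronic energy above the reactant at its lowest located minimum at ωB97M-V/def2-TZVP//B3LYP-D3(BJ)/def2-SVP in the gas phase, came out 3.7 kcal/mol too large. From one member to the other, the barrier in electronic energy above the reactant at its lowest located minimum at ωB97M-V/def2-TZVP//B3LYP-D3(BJ)/def2-SVP in the gas phase of the trimethylsilyl member lies 1.7 kcal/mol above that of the dimethoxymethyl member.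

A sceptic next asks what the saddle points themselves look like. Does a change on C7 reach the forming C3-C4, the breaking N8-C6, or the charges on the atoms at their ends? The bond orders are of Wiberg's kind, in the IAO basis and the charges are IAO charges, at B3LYP-D3(BJ)/def2-SVP. The two members are about the same in the C3-C4 distance, the N8-C6 distance, the charge on C3, the charge on N8, the charge on C6 and the charge on C4, all at the transition state.

Where on the path does each saddle point stand? The transition state is central in both members.

And where does each step end? Both products carry a carbon-nitrogen double bond at C7 and a terminal alkene at the far end of the new chain. The reaction energy in electronic energy between the separate, relaxed molecules of the two sides at ωB97M-V/def2-TZVP//B3LYP-D3(BJ)/def2-SVP in the gas phase for the dimethoxymethyl member, -7.4 kcal/mol, is lower than that for the trimethylsilyl member, -4.7 kcal/mol.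

One check remains: what does the method used for the geometries say of the two barriers? The barrier in electronic energy above the reactant at its lowest located minimum at B3LYP-D3(BJ)/def2-SVP in the gas phase for the dimethoxymethyl member, 36.3 kcal/mol, and that for the trimethylsilyl member, 36.8 kcal/mol, are about the same.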